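Start with the bonds to be made and the double bonds that give way in `O=C1CC[N+:3](=[CH2:9])[N-:6]1.CC(C)O[CH:7]=[CH2:5]>>CC(C)O[C@@H:7]1[N:6]2C(=O)CC[N:3]2[CH2:9][CH2:5]1`: C9-C5 forms, N6-C7 forms, C9-N3 drops to a single bond and C5-C7 drops to a single bond. The dipole `O=C1CC[N+:3](=[CH2:9])[N-:6]1` carries its plus charge on N3 and its minus charge on N6, and C9 is the methylene group on N3. The dipole's ring holds five atoms, and its carbonyl group stands on one of the two nitrogens. The alkene `CC(C)O[CH:7]=[CH2:5]` has its isopropoxy group on C7 and a bare methylene end at C5.

That drawing is one of two pairings. In the other one, `O=C1CC[N+:3](=[CH2:9])[N-:6]1.CC(C)O[CH:7]=[CH2:5]>>CC(C)O[C@@H:7]1[CH2:9][N:3]2CCC(=O)[N:6]2[CH2:5]1`, C9-C7 forms and N6-C5 forms. With N6-C7 the isopropoxy carbon is bonded to nitrogen, and with C9-C7 it is bonded to carbon. Each pairing also comes in two shapes, endo and exo, and that gives four paths from the same two molecules. The exo substituted carbon at nitrogen path leads to `CC(C)O[C@H]1CCN2CCC(=O)N12`, the endo substituted carbon at carbon path to `CC(C)O[C@@H]1CN2CCC(=O)N2C1`, the endo substituted carbon at nitrogen path to `CC(C)O[C@@H]1CCN2CCC(=O)N12` and the exo substituted carbon at carbon path to `CC(C)O[C@H]1CN2CCC(=O)N2C1`. Within each pairing the endo and exo products are drawn as mirror images, but the hand is arbitrary: the reactants are achiral, so each path gives both enantiomers.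

As someone who has to choose a route, I have three questions. How far has each new bond come at each transition state? How high is each barrier? What separates the four transition states?

One definition is needed for the bonds: by bond order is meant the Wiberg bond order in the IAO basis, at B3LYP-D3(BJ)/def2-SVP. Take the nitrogen pairing in its exo shape: C9-C5 stands at 40% of its change in bond order at the transition state of the exo substituted carbon at nitrogen path, and N6-C7 stands at 18% of its change in bond order. Now the carbon pairing in its endo shape: C9-C7 stands at 43% of its change in bond order at the transition state of the endo substituted carbon at carbon path, and N6-C5 stands at 32% of its change in bond order. Back to the nitrogen pairing, endo this time: C9-C5 stands at 45% of its change in bond order at the transition state of the endo substituted carbon at nitrogen path, and N6-C7 stands at 21% of its change in bond order. Last comes the carbon pairing in its exo shape: C9-C7 stands at 46% of its change in bond order at the transition state of the exo substituted carbon at carbon path, and N6-C5 stands at 36% of its change in bond order.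

Now for the heights. Unless something else is named, barriers are counted from the separated molecules and given in electronic energy, in the gas phase, at ωB97M-V/def2-TZVP//B3LYP-D3(BJ)/def2-SVP. For the four paths in the calculation, in rising order of the barrier in electronic energy above the separated molecules at ωB97M-V/def2-TZVP//B3LYP-D3(BJ)/def2-SVP in the gas phase: the exo substituted carbon at nitrogen path, 4.3 kcal/mol; the endo substituted carbon at nitrogen path, 7.1 kcal/mol; the endo substituted carbon at carbon path, 14.1 kcal/mol; the exo substituted carbon at carbon path, 15.7 kcal/mol. The series shows a range of 11.4 kcal/mol between the lowest and the highest value of the barrier in electronic energy above the separated molecules at ωB97M-V/def2-TZVP//B3LYP-D3(BJ)/def2-SVP in the gas phase in the series. Look at the two paths that join N6 to C7: the exo substituted carbon at nitrogen path is favoured over the endo substituted carbon at nitrogen path, of the paths computed. For this pair the calculation finds that the barrier in electronic energy above the separated molecules at ωB97M-V/def2-TZVP//B3LYP-D3(BJ)/def2-SVP in the gas phase of the exo substituted carbon at nitrogen path lies 2.8 kcal/mol below that of the endo substituted carbon at nitrogen path.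

What separates the transition states? One question is how evenly the two new bonds grow on each path. On that score, in rising order of the synchronicity at the transition state: the exo substituted carbon at nitrogen path, 0.63, and the endo substituted carbon at nitrogen path, 0.65, about the same; the endo substituted carbon at carbon path, 0.86, and the exo substituted carbon at carbon path, 0.88, about the same. For the two paths that join N6 to C7, C9-C5 is further along than N6-C7 at the transition state of the exo substituted carbon at nitrogen path, and C9-C5 is further along than N6-C7 at the transition state of the endo substituted carbon at nitrogen path.

Where does each transition state stand on its path? In the calculation, the transition state of the exo substituted carbon at nitrogen path is early, and the transition state of the endo substituted carbon at nitrogen path is early. For the carbon pairing, the transition state of the endo substituted carbon at carbon path is early, while the transition state of the exo substituted carbon at carbon path is central.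

Next, I take the two new bonds of each path as a pair. For the nitrogen pairing, on average the two forming bonds stand at 29% of their change in bond order at the transition state of the exo substituted carbon at nitrogen path, and on average the two forming bonds stand at 33% of their change in bond order at the transition state of the endo substituted carbon at nitrogen path. For the carbon pairing, on average the two forming bonds stand at 38% of their change in bond order at the transition state of the endo substituted carbon at carbon path, and on average the two forming bonds stand at 41% of their change in bond order at the transition state of the exo substituted carbon at carbon path.

Does that share go along with the barrier here?

Among the four paths, in every pair that differs in both, the lower barrier in electronic energy above the separated molecules at ωB97M-V/def2-TZVP//B3LYP-D3(BJ)/def2-SVP in the gas phase goes with the smaller mean share of their change in bond order that the two forming bonds have made at the transition state; in three further pairs the barrier differs though that share does not.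

Now the reaction energies. In the calculation, in rising order of the reaction energy in electronic energy between the separate, relaxed molecules of the two sides at ωB97M-V/def2-TZVP//B3LYP-D3(BJ)/def2-SVP in the gas phase: the exo substituted carbon at nitrogen path, -47.6 kcal/mol, and the endo substituted carbon at nitrogen path, -46.8 kcal/mol, about the same; the endo substituted carbon at carbon path, -41.7 kcal/mol; the exo substituted carbon at carbon path, -40.4 kcal/mol. Within each pairing, the gap between the endo and exo reaction energies can only come from the conformers computed.

Does the reaction energy go along with the barrier here?

Among the four paths, in every pair that differs in both, the lower barrier in electronic energy above the separated molecules at ωB97M-V/def2-TZVP//B3LYP-D3(BJ)/def2-SVP in the gas phase goes with the lower reaction energy between the separate, relaxed molecules of the two sides; in one further pair the barrier differs though the reaction energy does not.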